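A cyano group sits on each alkene carbon, and an ethyl group sits on the nitrogen next to the reacting methylene carbon, in `CC[N+:9](=[CH2:6])[O-:8].N#C/[CH:5]=[CH:3]/C#N>>CC[N:9]1[CH2:6][C@@H:5](C#N)[C@H:3](C#N)[O:8]1`. The step drawn here, read from left to right, is a 1,3-dipolar cycloaddition of a nitrone to an alkene. The nitrone `[CH2:6]=[N+:9]([O-:8])CC` has N9 with the formal positive charge, double-bonded to the methylene end C6 and singly bonded to O8, which bears the formal negative charge. The alkene `N#C/[CH:5]=[CH:3]/C#N` carries one hydrogen and one cyano group on each of its carbons, C5 and C3, and the two cyano groups are drawn trans across the double bond. Two bonds form: C6-C5 joins the methylene end of the nitrone to one alkene carbon, and O8-C3 joins the oxygen to the other. C6-N9 drops to a single bond, and C5-C3 drops to a single bond. The product `CC[N:9]1[CH2:6][C@@H:5](C#N)[C@H:3](C#N)[O:8]1` is a ring of five atoms, made up of N9, C6, C5, C3 and O8, and it carries no formal charge. In it, C5 and C3 are stereocentres, each bearing its cyano group. Every barrier here is an electronic energy at B3LYP-D3(BJ)/def2-SVP; nothing was optimised in a solvent model: the gas-phase geometries are kept, and the energy in such a model is computed on them as they are; barriers are heights above the separated molecules. This step has a barrier of 3.5 kcal/mol in a conductor-like polarizable continuum model of acetonitrile and one of 2.5 kcal/mol in the SMD (solvation model based on density) continuum model of acetonitrile: a change of -1.0 kcal/mol. Looking at all 513 counted steps of this class, this change of model moves the barrier by -0.6 kcal/mol in the median; -1.0 kcal/mol to -0.1 kcal/mol covers eight of ten steps; this step is one of the counted; it lies at the lower edge of that span. Turning to a further step of this class, the barrier in the SMD model of acetonitrile is estimated as the one in the conductor-like model of acetonitrile less 0.6 kcal/mol, plus or minus 0.5 kcal/mol (so far does the span reach from its median); the margin tells how well the one model's barrier can stand in for the other's, nothing on either model's accuracy; at 0.5 kcal/mol the margin is over half of the median's 0.6 kcal/mol: the rule says which way the barrier shifts rather than how far. For the step at hand, 3.5 kcal/mol less 0.6 kcal/mol gives 2.9 kcal/mol; the calculation in the SMD model of acetonitrile gives 2.5 kcal/mol; the two lie 0.4 kcal/mol apart, inside the margin; the barrier in the conductor-like model of acetonitrile, left as it is, lies 1.0 kcal/mol from the value computed in the SMD model of acetonitrile.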